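`CCC(=O)[C@H:3]1[C:4](=O)[O:2][C:6]1=C(C)C`

What has to be made and broken in this step? Here it is as drawn, and the labels you want are C3, C4, O2 and C6: `CCC(=O)[C@H:3]1[C:4](=O)[O:2][C:6]1=C(C)C>>CCC(=O)[CH:3]=[C:6]=C(C)C.O=[C:4]=[O:2]`. As drawn, from left to right, this step is a loss of carbon dioxide from a 4-alkylidene beta-lactone to an allene. Start with the reactant, `CCC(=O)[C@H:3]1[C:4](=O)[O:2][C:6]1=C(C)C`. What do you see? A four-membered ring of C3, C4, O2 and C6. C3 carries one hydrogen and a propanoyl group, and it is the stereocentre of the molecule. C4 is the carbonyl carbon of the ring, joined to the ring oxygen O2. C6 is bonded to O2 and C3, and it has a double bond out of the ring to a carbon bearing two methyl groups. Which bonds go? C3-C4 breaks. O2-C6 breaks. No bond forms between atoms that start apart. Which bonds change their order? C3-C6 rises to a double bond, and C6 becomes the central carbon of the allene `CCC(=O)[CH:3]=[C:6]=C(C)C`. C4-O2 rises to a double bond, and C4 with its two oxygens is `O=C=O`. And the stereocentre? The allene has none at C3. Barriers are heights above the reactant at its lowest located minimum; nothing was optimised in a solvent model: the gas-phase geometries are kept, and the energy in such a model is computed on them as they are; barriers are told in electronic energy, at B3LYP-D3(BJ)/def2-SVP. In the gas phase this step's barrier is 40.3 kcal/mol; in a conductor-like polarizable continuum model of toluene it is 39.6 kcal/mol: a change of -0.7 kcal/mol. Taking the 60 counted steps of the class together, this change of medium moves the barrier by -1.1 kcal/mol in the median; -1.9 kcal/mol to -0.2 kcal/mol covers eight of ten steps; this step, itself counted, lies within that span. Where a further step of this class comes in, take 1.1 kcal/mol off the value in the gas phase, and the result estimates that step's barrier in the conductor-like model of toluene, the margin being 0.9 kcal/mol, the farthest that the span runs from its median; such a margin leaves the continuum model's own error aside; more than half of the median shift is margin here (0.9 kcal/mol of 1.1 kcal/mol): the direction carries to a further step, the size much less so. With this step's own numbers the rule reads 40.3 kcal/mol less 1.1 kcal/mol, or 39.2 kcal/mol, and the calculation in the conductor-like model of toluene has 39.6 kcal/mol; the two lie 0.4 kcal/mol apart, inside the margin; without the 1.1 kcal/mol of the rule the gap is 0.7 kcal/mol.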